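Look at the step on the board: `CCS[C@](C)([N@@H+:7](CCN)CCNC1=C(c2cc3ccccc3[nH]2)C(=O)NC1=O)[O-:1].[nH:6]1cccc[c:5]1=[O:4]>>C(C[N:7](CCNC1=C(c2cc3ccccc3[nH]2)C(=O)NC1=O)[C@]([OH:1])(SCC)C)N.[n:6]1[c:5](cccc1)[OH:4]`.

The forecaster thought that a zwitterion in the gas phase should be very high in energy, with nothing there to stabilise its separated charges. It reasoned that the alkoxide oxygen O1 should be extremely basic. What would that mean for the step? The forecaster argued that neutralising the charges should be strongly downhill, even after paying for the pyridone's change to its hydroxy tautomer. The forecaster concluded that so strong a drive should make for an easy step. And how would the two protons share the work? The forecaster expected H6 to be the more advanced one, since the alkoxide should be the strongest driving force. The forecaster pictured N6-H6 clearly stretched, with the proton close to or past the midpoint towards O1. The forecaster reasoned that this ion-pair character should make O4 a much better base and pull H7 from N7. H7 should then remain nearer to N7, with H7-O4 only partly formed.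

Now to the calculation. As drawn, the step is a proton relay through 2-pyridone which converts a zwitterionic tetrahedral adduct into the neutral form. Read off the drawing, O1-H6 and H7-O4 form, while N7-H7 and N6-H6 break. A neural network potential named OrbMol v2 yielded structures and energies. The scale is gas-phase electronic energy, from the minimum at the start of the path; at the start of the path the molecules lie together as a single complex.

What does the energy balance look like? The step comes out with a -3.3 kcal/mol reaction energy between the two end minima, with the products together as one complex. And how high is the climb? Here you meet a barrier that comes to 4.4 kcal/mol. The blind guess of 3.0 kcal/mol for the barrier turned out 1.4 kcal/mol too low. The start is one located arrangement of the partners, in one conformer, which need not be the lowest.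

What does the saddle point look like? The bond orders are Wiberg values, from GFN2-xTB. Around the substrate you see O1-H6 with a bond order of 0.23 in the transition structure and N7-H7 with a bond order of 0.28. On the pyridone you see N6-H6 with a bond order of 0.65 and O4-C5 with a bond order of 1.28. The pyridone oxygen also shows H7-O4 with a bond order of 0.58.

What about the lengths? Take the pyridone's nitrogen. The reactant has N6-H6 measuring 1.04 Å at the path's start, and the saddle point has N6-H6 at 1.12 Å in the transition structure. The guess of 1.30 Å for N6-H6 turned out 0.18 Å too long.

Turn to the substrate's nitrogen, N7. The reactant shows an N7-H7 separation of 1.06 Å at the reactant end of the path, and the saddle point shows an N7-H7 distance of 1.44 Å at the saddle point. N7-H7 in the transition state, 1.44 Å, is longer than N6-H6, 1.12 Å.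

What of O1? The product has an O1-H6 separation of 1.00 Å in the path's last minimum, and the transition state has O1-H6 at 1.44 Å in the transition state.

And O4, which receives H7? The product has H7-O4 measuring 0.99 Å in the path's last minimum, and the saddle point has H7-O4 of length 1.11 Å at the transition state. The forecast of 1.40 Å for H7-O4 turned out 0.29 Å too long. The guess that H6 would be the more advanced proton did not hold: H7 leads, and is already nearer to O4 than to N7. The potential mimics ωB97M-V/def2-TZVPD. To match DFT on similar steps, the energy of the saddle point was lowered by three tenths of a kcal/mol. Zero-point energy is not part of the electronic energies, and a hydrogen moves in this step. The drawing leaves out a hydrogen bond from a hydrogen on nitrogen of the substrate to O1, present at the start and at the saddle point. Not drawn is a hydrogen bond at the start and at the saddle point, from a hydrogen on nitrogen of the substrate to O1.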